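On seeing `c1(CN(CC)CCNc2[nH]c3c(n2)cccc3)cc(Cl)cc(Cl)[c:9]1[O-:8].C(=C)[CH2:2][Br:6]>>n1c([nH]c2ccccc21)NCCN(CC)Cc1[c:9](c(Cl)cc(Cl)c1)[O:8][CH2:2]C=C.[Br-:6]`, the forecaster thought of O8 attacking C2 from the back with bromide leaving. The change drawn is an SN2 attack on an alkyl halide by an aryloxide. As drawn, O8 carries the negative charge of the substrate and is bonded to ring carbon C9. Two chlorine atoms and a side chain also stand on that ring, and the side chain has two nitrogen-hydrogen groups. In the allyl bromide, C2 carries Br6 and stands next to a carbon-carbon double bond. Between the two sides of the drawing, O8-C2 forms and C2-Br6 breaks.

The forecaster reasoned that the primary allylic carbon C2 would be open to attack. It thought the neighbouring vinyl group should help the arrangement at C2. It expected bromide to be a good leaving group. On the other side, the forecaster judged the phenoxide to be a soft and weak nucleophile. It argued that the ortho and para chlorine atoms would draw charge from O8. It thought that the ortho chlorine and the aminomethyl arm would get in the way a little. The forecaster reasoned that the nitrogen-hydrogen groups of the side chain could reach back to O8 and steady it in the reactants. It expected part of that contact to be given up at the transition state, which would raise the barrier. The forecaster concluded that the barrier should be above that of a localised alkoxide. It assumed that the stabilised anion would make the step only mildly exothermic, so the transition state should be roughly central. It inferred a length for O8-C2 and a length for C2-Br6 from that picture.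

Now to the numbers. OrbMol v2 (a neural network potential) provided energies and geometries. The zero is the complex of the two partners, with gas-phase electronic energy, where nothing else is named. The calculation gives this step a 21.0 kcal/mol barrier. The blind forecast of 12.0 kcal/mol for the barrier was 9.0 kcal/mol too low. The path started from one starting conformer.

Next, the saddle point itself. GFN2-xTB gave charges and Wiberg bond orders. The optimised structure shows an angle O8-C2-Br6 of 164° at the saddle point. The substrate has given up charge at the saddle point, and the allyl bromide has taken up charge at the saddle point. The bonds at the reacting centre show O8-C2 with a bond order of 0.35 at the saddle point and C2-Br6 with a bond order of 0.39, along with C9-O8 with a bond order of 1.30.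

That leaves the distances. For the new bond, the computed structures have an O8-C2 separation of 1.44 Å at the product end of the path, set beside O8-C2 measuring 1.97 Å at the saddle. The guess of 2.02 Å for O8-C2 lay 0.05 Å too long. For the bond to bromine, the computed structures have a C2-Br6 separation of 1.98 Å at the path's start, set beside a C2-Br6 separation of 2.58 Å in the transition structure. The forecast of 2.37 Å for C2-Br6 ended up 0.21 Å too short. The potential approximates ωB97M-V in def2-TZVPD.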